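In `Fc1ccc(-[c:10]2[n:11][n:9][cH:7][n:6][n:3]2)cc1.[CH:1]#[CH:2]>>Fc1ccc([C@@:10]23[N:11]=[N:9][C@@H:7]([N:6]=[N:3]2)[CH:2]=[CH:1]3)cc1` the bonds to make are C10-C1 and C7-C2, and none has to break. As drawn, from left to right, this step is a Diels-Alder reaction of an azine with an alkyne. The azine `Fc1ccc(-[c:10]2[n:11][n:9][cH:7][n:6][n:3]2)cc1` is a six-membered ring of four nitrogens and two carbons, in the sequence C10, N11, N9, C7, N6, N3. Its two carbons are the reacting ones, and two nitrogens stand between them on each side. C10 carries a phenyl ring with a fluorine at the position opposite the attachment, and C7 carries a hydrogen. The alkyne `[CH:1]#[CH:2]` is acetylene, and each of its carbons, C1 and C2, carries one hydrogen. In the product `Fc1ccc([C@:10]23[CH:1]=[CH:2][C@H:7]([N:6]=[N:3]2)[N:9]=[N:11]3)cc1`, C10-N3, C10-N11, N6-C7 and N9-C7 each drop to a single bond. N3-N6 and N11-N9 each rise to a double bond. C1-C2 drops from a triple to a double bond. C10 now has four neighbours: the fluorophenyl carbon, N3, N11 and C1. C7 has four as well: its hydrogen, N6, N9 and C2. Three bridges of two atoms each link these two carbons in the product, one of N3 and N6, one of N11 and N9, one of C1 and C2, and each bridge holds a double bond. The drawing gives C10 and C7 each a defined configuration. No structure was relaxed in a solvent model: each such model acts on the gas-phase geometries as they are; barriers are told in electronic energy, at B3LYP-D3(BJ)/def2-SVP; every barrier is taken from the separated molecules. This step's barrier is 14.7 kcal/mol in a conductor-like polarizable continuum model of acetonitrile and 16.2 kcal/mol in the SMD (solvation model based on density) continuum model of acetonitrile, a shift of +1.5 kcal/mol with the change of model. In the class as counted, 182 steps, the median shift of the barrier is +1.8 kcal/mol; eight of ten lie between +1.3 kcal/mol and +2.3 kcal/mol; this step belongs to those counted and lies within that span. Where a further step of this class comes in, the class's rule gives that step's barrier in the SMD model of acetonitrile as the one in the conductor-like model of acetonitrile plus 1.8 kcal/mol, the margin being 0.5 kcal/mol (so far does the span reach from its median); the margin speaks of the shift alone and leaves open whether either model is right. With this step's own numbers the rule reads 14.7 kcal/mol plus 1.8 kcal/mol, or 16.5 kcal/mol; the calculation in the SMD model of acetonitrile gives 16.2 kcal/mol; the two lie 0.3 kcal/mol apart, inside the margin; without the 1.8 kcal/mol of the rule the gap is 1.5 kcal/mol.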